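`C1CC(/[CH:3]=[CH:5]\[CH2:7][N:1]=[N+:8]=[N-:6])C1`

What sits on the reacting atoms? C3 carries a cyclobutyl group and one hydrogen, C5 carries one hydrogen, and C7 carries two hydrogens and the azide group, bonded through N1: `C1CC(/[CH:3]=[CH:5]\[CH2:7][N:1]=[N+:8]=[N-:6])C1>>C1CC([C@@H:3]([N:6]=[N+:8]=[N-:1])[CH:5]=[CH2:7])C1`.

As drawn, from left to right, this step is a [3,3]-sigmatropic shift of an allylic azide (Winstein rearrangement).

Which atoms make up the reacting chain? Read from the cyclobutyl group, it runs C3, C5, C7, N1, N8, N6. C3 and C5 share a double bond, drawn cis, with the cyclobutyl group and C7 on the same side. C7 is a methylene carbon. In the azide group, N8 has the formal positive charge and N6, at the open end, has the formal negative charge.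

Which bonds change? N6-C3 forms and N1-C7 breaks. C7-C5 rises to a double bond and C5-C3 drops to a single bond.

What does the product look like at these atoms? C3 is a stereocentre, drawn in one configuration, and bears hydrogen, the cyclobutyl group, the azide group through N6 and a vinyl group made up of C5 and C7. N1 is the open end of the azide group and has the formal negative charge.

The geometries are those optimised in the gas phase, and a solvent model enters by single-point energies on them; as its zero a barrier has the reactant at its lowest located minimum; one level serves throughout, B3LYP-D3(BJ)/def2-SVP, and the energies are electronic.

From the gas phase to a conductor-like polarizable continuum model of toluene this step's barrier goes from 24.3 kcal/mol to 23.3 kcal/mol: a change of -1.0 kcal/mol.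

Across the 140 steps counted in this class, this change of medium moves the barrier by -0.9 kcal/mol in the median; -1.4 kcal/mol to -0.4 kcal/mol covers eight of ten steps; this step belongs to those counted and lies within that span.

With a further step of the class in view, the class's rule gives that step's barrier in the conductor-like model of toluene as the one in the gas phase less 0.9 kcal/mol, plus or minus 0.5 kcal/mol, the farthest that the span runs from its median; the margin takes up the spread of the shift: how near a continuum model comes to a real solvent is another matter; with 0.5 kcal/mol of margin on 0.9 kcal/mol, eight cases of ten share the sign of the shift, while its size runs from -1.4 kcal/mol to -0.4 kcal/mol.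

On the present step 24.3 kcal/mol less 0.9 kcal/mol comes out at 23.4 kcal/mol, and the calculation in the conductor-like model of toluene has 23.3 kcal/mol, so that 0.1 kcal/mol lies between the two, inside the margin; had nothing been taken off, 1.0 kcal/mol would lie between the two.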